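Which bonds change in the step `CC(=O)[N-:1][N+:7](C)=[CH2:4].Fc1ccccc1[C:6]#[CH:2]>>CC(=O)[N:1]1[N:7](C)[CH2:4][C:6](c2ccccc2F)=[CH:2]1`, and how high is its barrier?

In `CC(=O)[N-:1][N+:7](C)=[CH2:4]` the nitrogen N1 bears an acetyl group and the formal negative charge. Its neighbour N7 bears a methyl group and the formal positive charge, and it is doubly bonded to C4, a methylene end with two hydrogens. In `Fc1ccccc1[C:6]#[CH:2]` the carbons C6 and C2 are joined by a triple bond. C6 bears a fluorophenyl group, whose fluorine stands on the ring carbon next to the one bonded to C6. C2 is the terminal carbon and bears one hydrogen. The step drawn here, read from left to right, is a 1,3-dipolar cycloaddition of an azomethine imine to an alkyne.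

Two bonds form, and each joins an end of the three-atom unit N1, N7, C4 to an alkyne carbon. C4-C6 forms between the methylene carbon and the carbon bearing the fluorophenyl group. N1-C2 forms between the acetyl-bearing nitrogen and the carbon bearing the hydrogen. C4-N7 drops to a single bond, and C6-C2 drops to a double bond. The product `CC(=O)[N:1]1[CH:2]=[C:6](c2ccccc2F)[CH2:4][N:7]1C` contains a new five-membered ring of two nitrogens and three carbons. Neither nitrogen in it bears a formal charge: N1 now has its three bonds to the acetyl carbon, N7 and C2, and N7 has its three to the methyl carbon, N1 and C4. C6 holds the fluorophenyl group on the double bond of the new ring, and C2 holds its one hydrogen there.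

Both barriers count from the separated molecules, at B3LYP-D3(BJ)/def2-SVP, with geometries and harmonic frequencies of that level, as ideal gases at 298.15 K and 1 atm each; in this class two molecules meet at the saddle point. To the electronic barrier are added the changes in zero-point energy and thermal enthalpy and the entropy term, which is minus the temperature times the change in entropy. A correction of +14.0 kcal/mol leads from this step's barrier of 5.5 kcal/mol in electronic energy to 19.5 kcal/mol in free energy. At the saddle point the two partners travel and tumble as one body; the free motion that is lost shows in the entropy term, +13.4 kcal/mol by itself. Four in five corrections among 392 counted steps of this class fall between +12.7 kcal/mol and +15.4 kcal/mol; the median is +13.9 kcal/mol; the step told here lies inside that range. An estimate for a further step of the class: its electronic barrier and 13.9 kcal/mol on top, give or take 1.5 kcal/mol; at least four counted steps in five bear that out. Tried on this step: 5.5 kcal/mol and 13.9 kcal/mol add up to 19.4 kcal/mol; the calculation gives 19.5 kcal/mol: 0.1 kcal/mol off, inside the margin.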